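`O[CH2:7][OH:1].CC[N:3]=[O:8]`

Start with the ring, class: at the saddle point six reacting atoms, C7, H7, N3, O8, H1 and O1, form a ring, and every bond that changes lies inside it. Where do these atoms come from? C7, O1, H7 and H1 belong to `O[CH2:7][OH:1]`, while N3 and O8 belong to `CC[N:3]=[O:8]`. The second hydroxyl group on C7 and the ethyl group on N3 lie outside the ring.

What has to happen in this ring? Two bonds break, C7-H7 and O1-H1. Two bonds form, H7-N3 and H1-O8. C7-O1 rises to a double bond, and N3-O8 drops to a single bond. You end up with `O=CO` and `CCNO`.

The saddle point and the minima on both sides were optimised at B3LYP-D3(BJ)/def2-SVP. Every other level you meet today is a single point on those structures. That leaves you with open questions. How high is the barrier for this step? How much energy separates the two sides? And how far do these numbers differ from level to level?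

Before any energy, a convention: barriers are counted from the separated molecules; unless something else is named they are given in electronic energy, in the gas phase, at B3LYP-D3(BJ)/def2-SVP. What does the level of the optimisation itself give? The calculation arrives at a barrier of 10.4 kcal/mol in electronic energy above the separated molecules at B3LYP-D3(BJ)/def2-SVP in the gas phase. For the whole step, you have a reaction energy of -29.5 kcal/mol in electronic energy between the separate, relaxed molecules of the two sides at B3LYP-D3(BJ)/def2-SVP in the gas phase.

Now turn to the level with the same name and basis set, minus the dispersion term. Its result for the saddle point is a barrier of 14.2 kcal/mol in electronic energy above the separated molecules at B3LYP/def2-SVP//B3LYP-D3(BJ)/def2-SVP in the gas phase. Its result for the two sides is a reaction energy of -29.4 kcal/mol in electronic energy between the separate, relaxed molecules of the two sides at B3LYP/def2-SVP//B3LYP-D3(BJ)/def2-SVP in the gas phase. And what does the dispersion term do here? At B3LYP-D3(BJ)/def2-SVP, in electronic energy, the D3(BJ) dispersion term lowers the barrier, counted from the separated molecules, by 3.8 kcal/mol.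

Next, take another level. How high is the saddle point now? Here you read a barrier of 22.1 kcal/mol in electronic energy above the separated molecules at M06-2X/def2-TZVP//B3LYP-D3(BJ)/def2-SVP in the gas phase. The two sides are separated by a reaction energy of -27.4 kcal/mol in electronic energy between the separate, relaxed molecules of the two sides at M06-2X/def2-TZVP//B3LYP-D3(BJ)/def2-SVP in the gas phase. How far is that barrier from the one you started with? Set against B3LYP-D3(BJ)/def2-SVP, M06-2X/def2-TZVP//B3LYP-D3(BJ)/def2-SVP raises the barrier, counted from the separated molecules, by 11.7 kcal/mol, both in electronic energy in the gas phase.

One level remains. What does it say about the saddle point? It yields a barrier of 22.8 kcal/mol in electronic energy above the separated molecules at ωB97M-V/def2-TZVP//B3LYP-D3(BJ)/def2-SVP in the gas phase. For the two sides, you get a reaction energy of -27.9 kcal/mol in electronic energy between the separate, relaxed molecules of the two sides at ωB97M-V/def2-TZVP//B3LYP-D3(BJ)/def2-SVP in the gas phase. And the distance from your starting barrier? Set against B3LYP-D3(BJ)/def2-SVP, ωB97M-V/def2-TZVP//B3LYP-D3(BJ)/def2-SVP raises the barrier, counted from the separated molecules, by 12.4 kcal/mol, both in electronic energy in the gas phase.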